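`O=c1o[cH:2][c:6](C(F)(F)F)[cH:3][cH:7]1.O=[N+]([O-])c1ccc([C:1]#[CH:4])cc1`

The bonds to be made are C7-C4 and C2-C1, and both join the two molecules of `O=c1o[cH:2][c:6](C(F)(F)F)[cH:3][cH:7]1.O=[N+]([O-])c1ccc([C:1]#[CH:4])cc1>>O=C1O[C@H:2]2[C:6](C(F)(F)F)=[CH:3][C@@H:7]1[CH:4]=[C:1]2c1ccc([N+](=O)[O-])cc1`. As drawn, from left to right, this step is a Diels-Alder reaction of a 2-pyrone with an alkyne. No bond breaks in this step: the other four changes are changes of bond order. The pyrone `O=c1[cH:7][cH:3][c:6](C(F)(F)F)[cH:2]o1` is a six-membered ring of five carbon atoms and one oxygen atom, with a carbonyl group on the ring carbon bonded to that oxygen. The four remaining ring carbons run C2, C6, C3, C7: C2 stands on the ring oxygen, and C7 stands on the carbonyl carbon. C2, C3 and C7 each carry one hydrogen, and C6 carries the trifluoromethyl group, which places that group on the neighbour of the reacting atom C2. The alkyne `[CH:4]#[C:1]c1ccc([N+](=O)[O-])cc1` has C4 as its terminal carbon, bearing hydrogen, and C1 as its internal carbon, bearing a phenyl ring with a nitro group para to the triple bond. C7 bonds to the hydrogen-bearing C4, and C2 bonds to the aryl-bearing C1. Written with alternating bonds, the pyrone has double bonds at C6-C2 and C7-C3 and a single bond at C3-C6. C6-C2 and C7-C3 each drop to a single bond, C3-C6 rises to a double bond, and the triple bond C4-C1 becomes a double bond. The product `O=C1O[C@@H:2]2[C:1](c3ccc([N+](=O)[O-])cc3)=[CH:4][C@H:7]1[CH:3]=[C:6]2C(F)(F)F` holds a new six-membered carbocycle, and the lactone unit spans it from C2 to C7; the trifluoromethyl group stands on one double bond of that ring, at C6, and the nitrophenyl ring on the other, at C1. Counted from the separated molecules: electronic energies, gas phase, geometries from B3LYP-D3(BJ)/def2-SVP throughout. This step's barrier reads 17.2 kcal/mol at B3LYP-D3(BJ)/def2-SVP and 21.6 kcal/mol at B3LYP-D3(BJ)/def2-TZVP, a move by +4.4 kcal/mol. Of its class 77 steps are computed alike: for them that move has a median of +3.7 kcal/mol, and eight of ten lie between +3.1 kcal/mol and +4.6 kcal/mol: this step lies inside that span. In eight of ten or more of these steps the class's median, added to the barrier at B3LYP-D3(BJ)/def2-SVP, gave the barrier at B3LYP-D3(BJ)/def2-TZVP to within 0.9 kcal/mol: on a next step of the class computed alike allow for that much. On this step itself 17.2 kcal/mol with the median added gives 20.9 kcal/mol, 0.7 kcal/mol from the 21.6 kcal/mol at B3LYP-D3(BJ)/def2-TZVP: within that allowance; with nothing added the two barriers lie 4.4 kcal/mol apart; this step is one of the 77 steps counted.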